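`C1CCCCC1[C@H:2](C[C@H]1NCCCC1)[CH:1]1[CH2:4][CH2:5][O:7][CH2:6][CH2:3]1`

The part that moves is the ring C4-C5-O7-C6-C3-C1, an ether ring in which O7 stands across from C1, the only ring carbon with a substituent. The structure is `C1CCCCC1[C@H:2](C[C@H]1NCCCC1)[CH:1]1[CH2:4][CH2:5][O:7][CH2:6][CH2:3]1`. Nothing is made or broken in this step, and start and end carry the same drawing. C1 is bonded to C2, a branched carbon that holds a cyclohexyl ring and a methylene arm, and that arm ends at the carbon beside nitrogen in a piperidine ring. What happens here is a tetrahydropyran ring moving out of its chair. A chair stands at the start and a twist-boat at the end. Both geometries and energies are those of OrbMol v2 (a neural network potential). In the chair, C2 on C1 is equatorial.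

The forecaster read the ring as an ether with O7 opposite C1 and reasoned that leaving the chair meant forcing the torsions around the ring through eclipsing, over a half-chair-like crest. The forecaster took the barrier of an unsubstituted carbocycle as the yardstick and judged that the shorter carbon-oxygen bonds and the softer torsions about oxygen left the ether with a similar barrier, perhaps slightly lower. The group on C1 was large, yet the forecaster saw that in the end form C1 could take a pseudo-equatorial or isoclinal position, which spared the group a severe clash. Gauche contacts of the C1-C2 rotamer against C3 and C4 looked set to tighten a little as the ring torsions at C1 flattened near the crest, adding a small amount to the barrier. The end form was placed above the chair by the usual cost of residual eclipsing. Dispersion contact with the neighbouring rings might offset part of this, while the piperidine nitrogen-hydrogen, leaning toward the remote O7, promised little gain. In the forecaster's view, the side-chain strain and these small attractions roughly cancelled at the end point.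

The calculation tracks the ring atoms from the first minimum across the saddle point to the last minimum. How much does the step cost in energy? The potential was fitted to ωB97M-V in def2-TZVPD. The total pucker of the ring goes from 0.57 Å in the chair to 0.61 Å at the transition state and to 0.76 Å in the twist-boat. Gas-phase electronic energy is meant, counted from the starting minimum. The ring climbs an 11.0 kcal/mol barrier. The path started from a single starting conformer. For the barrier the forecast came to 10.8 kcal/mol, 0.2 kcal/mol too low. The end lies 5.6 kcal/mol above the start. The same saddle point gives 5.4 kcal/mol for the reverse step. The forecast of 5.8 kcal/mol for the end minus the start proved 0.2 kcal/mol too high. The step stops short of the other chair, which was left out.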